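`CC(C)/[CH:1]=[S+:4]/[O-:6].C1CC1[CH:5]=[CH2:9]>>CC(C)[C@H:1]1[S:4][O:6][C@H:5](C2CC2)[CH2:9]1`

`CC(C)/[CH:1]=[S+:4]/[O-:6].c1cc([CH:5]=[CH2:9])cs1>>CC(C)[C@@H:1]1[S:4][O:6][C@@H:5](c2ccsc2)[CH2:9]1`

One class holds both reactions shown: taken from left to right as drawn, either one is a 1,3-dipolar cycloaddition of a sulfine (a thiocarbonyl oxide) to an alkene.

The cyclopropyl member and the 3-thienyl member start from the same sulfine: an isopropyl group on C1, C1 double-bonded to S4, and O6 on S4. As drawn, S4 carries the positive charge and O6 the negative one. Its partner on the left-hand side is in each case an alkene with a plain methylene end at C9 and one substituent on C5. The right-hand side of each reaction is a single molecule, a saturated five-membered ring made up of C1, S4, O6, C5 and C9, with the two formal charges gone. That ring needs two new bonds: C1-C9 forms, and O6-C5 forms. C1-S4 drops to a single bond. C9-C5 drops to a single bond. The one group that changes is the substituent on C5. The cyclopropyl member has a three-carbon ring there. The 3-thienyl member has a thiophene ring, joined through a ring carbon one carbon away from the ring sulfur. On the left-hand side, this group sits directly on the alkene carbon C5, an atom whose bonds change. On the right-hand side, it sits on that same atom, now a ring carbon bonded to O6 and C9.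

Lower means more negative or less positive, and a lower member is named only where the two differ by more than 1.0 kcal/mol; the level B3LYP-D3(BJ)/def2-SVP and electronic energy are common to the four reaction energies; the structures of reactants and products were optimised once, in the gas phase, and both media use them; either member's reaction energy is a difference between the separate, relaxed molecules of the two sides: right-hand side less left-hand side.

In the gas phase the reaction energy of the cyclopropyl member is -45.3 kcal/mol and that of the 3-thienyl member -43.0 kcal/mol; the difference comes to 2.3 kcal/mol, and the lower value belongs to the cyclopropyl member.

Taken in a conductor-like polarizable continuum model of toluene, the reaction energy is -43.7 kcal/mol in the cyclopropyl member's case and -41.2 kcal/mol in the 3-thienyl member's; the difference comes to 2.5 kcal/mol, and the lower value belongs to the cyclopropyl member.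

The difference, the 3-thienyl member's reaction energy less the cyclopropyl member's, is itself a reaction energy: that of a formal exchange, the 3-thienyl member's reaction run forwards and the cyclopropyl member's run backwards.

The cyclopropyl member's reaction energy shifts by +1.6 kcal/mol between the gas phase and the conductor-like model of toluene; the 3-thienyl member's shifts by +1.8 kcal/mol; the difference reads +2.3 kcal/mol in the gas phase and +2.5 kcal/mol in the conductor-like model of toluene and so changes by 0.2 kcal/mol.

For this class the count runs over 480 pairs, which draw on 376 reactions: a pair's difference changes by a median of 0.3 kcal/mol, against 1.8 kcal/mol for a reaction energy alone, both as sizes; in eight pairs out of ten the change is 0.5 kcal/mol or less; a lower member can be named in the gas phase in 374 pairs: in the conductor-like model of toluene the same member is lower in 364, the other in none, and the call is too close in 10; this pair was itself counted.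

For one more pair from the class, take the difference as it stands in the gas phase and use that value in the conductor-like model of toluene: eight pairs out of ten stay within 0.5 kcal/mol; of the 374 ranked pairs the ranking survives in 364; single reaction energies are shifted at least twice as much, 1.8 kcal/mol against 0.3 kcal/mol in the median; whether the continuum model is right in itself, these counts do not say.

In this pair the difference changes by 0.2 kcal/mol, within the rule's 0.5 kcal/mol; in the gas phase as in the conductor-like model of toluene, the lower reaction energy belongs to the cyclopropyl member.

How often such an estimate holds was counted on some computed cases of the class; for further cases it may hold less often.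

Oxidised sulfur needs a larger basis than def2-SVP. B3LYP-D3(BJ)/def2-SVP puts the gas-phase reaction energies too low: on the same geometries ωB97M-V/def2-TZVP gives -36.9 kcal/mol for the cyclopropyl member and -35.3 kcal/mol for the 3-thienyl member.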